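At the reactant end of the path stand two neutral molecules. `Clc1cc[n:4]cc1` is a six-membered ring of five carbons and one nitrogen, with a chlorine on the carbon opposite the nitrogen. `C[CH2:6][Cl:2]` is a two-carbon chain that bears a chlorine. The ring nitrogen is N4, the chain carbon that bears the chlorine is C6, and that chlorine is Cl2. Here N4 is bonded to its two ring neighbours and to nothing else, while C6 is bonded to Cl2, to the methyl carbon and to two hydrogens.

The step is drawn as `Clc1cc[n:4]cc1.C[CH2:6][Cl:2]>>C[CH2:6][n+:4]1ccc(Cl)cc1.[Cl-:2]`. The step drawn here, read from left to right, is a Menshutkin-type alkylation of an azine at nitrogen by an alkyl halide.

Reading the two sides against each other gives the bonds that change. N4-C6 forms and C6-Cl2 breaks. The left side holds two carbon-chlorine bonds, and the one on the ring stands unchanged on the right. On the right, N4 has three bonded neighbours and a formal positive charge, C6 again has four neighbours, with N4 in the place of Cl2, and Cl2 stands alone as a chloride anion. The left side carries no formal charge, and the two formal charges on the right cancel. The drawing leaves open how much energy the step takes, where on the path its highest point stands and how far the two bonds have changed there.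

Energies and bond orders along the path need a common footing. Unless something else is named, an energy here is an electronic energy at B3LYP-D3(BJ)/ma-def2-SVP (with p functions on hydrogen) in a conductor-like polarizable continuum model of acetonitrile, and a barrier is counted from the complex of the two partners; the geometries were optimised in that medium too. The charges are IAO charges and the bond orders are of Wiberg's kind, in the IAO basis. Of the path as a whole, the calculation finds that along the path the bonds change in one stage.

The distance to read along the path is N4 to C6, and beside it the length of C6-Cl2. 24% into the stretch of the path in which the bonds change, the electronic energy at B3LYP-D3(BJ)/ma-def2-SVP (with p functions on hydrogen) in a conductor-like polarizable continuum model of acetonitrile stands at 14.1 kcal/mol above the complex of the two partners; N4-C6 is 2.41 Å long (bond order 0.12), C6-Cl2 is 2.15 Å long (0.69). Where does the transition state lie? The transition state lies at 43% of the stretch of the path in which the bonds change. How high does that saddle point stand? The calculation assigns it a barrier of 17.3 kcal/mol in electronic energy above the complex of the two partners at B3LYP-D3(BJ)/ma-def2-SVP (with p functions on hydrogen) in a conductor-like polarizable continuum model of acetonitrile. Re-evaluated on those geometries, the same saddle point carries a barrier of 23.7 kcal/mol in electronic energy above the complex of the two partners at ωB97M-V/def2-TZVP//B3LYP-D3(BJ)/ma-def2-SVP (with p functions on hydrogen) in a conductor-like polarizable continuum model of acetonitrile. How far have the two bonds come there? The two forming and breaking bonds have made 42% of their change in bond order at the transition state, on average: by that measure (under 40% early, over 60% late) it is central; where it lies on the way, in per cent of the stretch, is another measure.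

Past the saddle point, N4, C6 and Cl2 are again the atoms to read. 99% into the stretch of the path in which the bonds change, the electronic energy at B3LYP-D3(BJ)/ma-def2-SVP (with p functions on hydrogen) in a conductor-like polarizable continuum model of acetonitrile stands at 6.0 kcal/mol below the complex of the two partners; N4-C6 is 1.62 Å long (bond order 0.86), C6-Cl2 is 2.93 Å long (0.03). At 99% of that stretch the path is not yet at its end: the energy there lies 15.1 kcal/mol above the minimum at the product end of the path. The step as a whole has a reaction energy in electronic energy between the minima at the two ends of the path at B3LYP-D3(BJ)/ma-def2-SVP (with p functions on hydrogen) in a conductor-like polarizable continuum model of acetonitrile that comes to -21.1 kcal/mol. On the same geometries the more reliable ωB97M-V/def2-TZVP gives this step a reaction energy of -14.1 kcal/mol.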